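First thought on seeing `C[CH2:9]/[CH:1]=[N:4]\[NH:6]O>>C[CH3:9].O[N:6]=[N+:4]=[CH-:1]`: the ethyl group would leave as ethane, and the remainder would collapse into a diazo-type species.

As drawn, C1 carries the ethyl group through C9 and is double-bonded to N4. N4 is joined to N6, and N6 bears a hydroxyl group and H6. C9-H6 forms, C9-C1 and N6-H6 break, and N6-N4 rises to a double bond. On the right stand ethane and a fragment with a formal minus on C1 and a formal plus on N4.

The forecaster pictured a cyclic array running through H6, N6, N4, C1 and C9. It reasoned that the hydrogen would have to bridge from N6 to C9 with poor orbital overlap. That alone should push the barrier above ordinary pericyclic values. The forecaster judged the driving force to be weak as well. It thought the charge-separated fragment should lie well above the reactant, so the step should be endothermic. The hydroxyl group on N6 and the conjugated double bond were thought to help at the nitrogen end, but they should not make up for the lost carbon-carbon bond. An endothermic step with such a cyclic saddle point should come late and look like the products. The forecaster expected C9-C1 to be largely severed at that point. It expected C9-H6 to be close to formed, with the hydrogen mostly moved from nitrogen to carbon. The forecaster concluded with a figure for the barrier, a distance for each of these two bonds and a late transition state.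

The calculation takes these questions one at a time, and the height of the climb comes first. The level is ωB97M-V/def2-TZVP//B3LYP-D3(BJ)/def2-SVP in the gas phase and the energies are given in electronic energy, unless something else is named; a barrier is counted from the minimum at the reactant end of the path. For the step as drawn, the calculation gives an 86.9 kcal/mol barrier in electronic energy above the minimum at the reactant end of the path at ωB97M-V/def2-TZVP//B3LYP-D3(BJ)/def2-SVP in the gas phase. The blind forecast of 52.0 kcal/mol for the barrier in electronic energy above the minimum at the reactant end of the path at ωB97M-V/def2-TZVP//B3LYP-D3(BJ)/def2-SVP in the gas phase lies 34.9 kcal/mol under the calculated value. The balance between the two ends of the path comes out as a reaction energy of 45.7 kcal/mol in electronic energy between the minima at the two ends of the path at ωB97M-V/def2-TZVP//B3LYP-D3(BJ)/def2-SVP in the gas phase.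

Now to the geometry, beginning with the bond that holds the ethyl group on C1. The optimised structures have C9-C1 at 1.51 Å at the reactant end of the path and C9-C1 at 2.09 Å at the transition state. On this distance, the forecast of 2.15 Å for C9-C1 is 0.06 Å longer than the calculated value and counts as a hit. The hydrogen arrives at the ethyl carbon in the same step. Between these two atoms the path shows C9-H6 at 1.10 Å at the product end of the path and C9-H6 at 1.29 Å at the transition state. The forecast of 1.40 Å for C9-H6 is 0.11 Å longer than the calculated value. Where the hydrogen starts, on N6, the structures show N6-H6 at 1.02 Å at the reactant end of the path and N6-H6 at 1.44 Å at the transition state.

What remains is the look of the saddle point. Bond orders are Wiberg bond orders in the IAO basis and charges are IAO charges, at B3LYP-D3(BJ)/def2-SVP. Its three forming and breaking bonds show a C9-H6 bond order of 0.55 at the transition state, a C9-C1 bond order of 0.41 and an N6-H6 bond order of 0.34. The bond order of C9-C1 at the transition state, 0.41, is larger than that of N6-H6, 0.34. The link between the two nitrogens has an N6-N4 bond order of 1.35 at the transition state. The hydrogen in transit carries 0.24 e on H6 at the reactant end of the path and 0.18 e on H6 at the transition state. Its new partner carries -0.27 e on C9 at the reactant end of the path and -0.37 e on C9 at the transition state. The carbon that stays with the nitrogens carries -0.02 e on C1 at the reactant end of the path and -0.10 e on C1 at the transition state.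

Now the progress of each bond in turn. C9-H6 stands at 57% of its change in bond order, and C9-C1 stands at 59% of its change in bond order. N6-H6 stands at 61% of its change in bond order. The three forming and breaking bonds have made 59% of their change in bond order on average, with a synchronicity of 0.98 at the transition state. C9-H6, C9-C1 and N6-H6 are about equally far along at the transition state, and along the path the bonds change in one stage. On its position along the path, the blind forecast that the transition state would be late does not hold: this is a central transition state.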